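In the reaction `CC(=O)N(C)c1ccc(-[c:4]2[n:2][s:8][c:1](=O)[o:3]2)s1>>CC(=O)N(C)c1ccc([C:4]#[N+:2][S-:8])s1.O=[C:1]=[O:3]`, a thienyl group sits on C4 and a carbonyl oxygen sits on C1. The step drawn here, read from left to right, is a loss of carbon dioxide from a 1,3,4-oxathiazol-2-one to a nitrile sulfide. The reactant consists of two five-membered rings linked by one single bond. One of them is a thiophene, and the other is the heterocycle that opens in this step. Around the heterocycle, the ring atoms run C4, N2, S8, C1 and O3, and O3 closes back onto C4. Neither C4 nor C1 bears a hydrogen. The thiophene is attached to C4 through a ring carbon next to its sulfur. The second carbon next to that sulfur carries an amide nitrogen, which bears one methyl group and one acetyl group. Two molecules stand on the product side. One is the nitrile sulfide `CC(=O)N(C)c1ccc([C:4]#[N+:2][S-:8])s1`, in which the thienyl group remains on C4. There, N2 bears a formal positive charge, while S8 bears a formal negative charge and is bonded to N2 alone. The other is carbon dioxide, `O=[C:1]=[O:3]`, whose central carbon is C1, flanked by O3 and the former carbonyl oxygen. Two bonds break: C4-O3 and S8-C1. No pair of atoms that stands apart in the reactant is newly joined in the products. The C4-N2 link, a ring bond in the reactant, is drawn as a triple bond in the nitrile sulfide. C1-O3 rises to a double bond in carbon dioxide. The energies are electronic, in the gas phase; the two levels differ in how the energy is computed, not in the structures: the geometries are those of B3LYP-D3(BJ)/def2-SVP; each reaction energy is taken between the separate, relaxed molecules of the two sides. This step's reaction energy reads 16.6 kcal/mol at M06-2X/def2-TZVP and 21.4 kcal/mol at ωB97M-V/def2-TZVP: the reaction energy shifts by +4.8 kcal/mol. Over 261 counted steps of this class, shifts run from +4.4 kcal/mol to +5.0 kcal/mol in eight cases of ten, with a median of +4.7 kcal/mol; among those counted, this step lies inside that span. Given a further step of the class, the estimate of the reaction energy at ωB97M-V/def2-TZVP is the value at M06-2X/def2-TZVP plus 4.7 kcal/mol, with a margin of 0.3 kcal/mol (how far that span reaches from its median); such a margin covers the move from one level to the other and says nothing of the error left at the second. Applied to this step, the rule turns 16.6 kcal/mol into 21.3 kcal/mol (plus 4.7 kcal/mol), where ωB97M-V/def2-TZVP gives 21.4 kcal/mol; the two values lie 0.1 kcal/mol apart, inside the margin.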